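Which bonds change between which atoms in the step `COC(OC)[N+:8]([B-:6](Cl)(Cl)[CH2:3][CH:9]=[CH2:5])=[CH2:2]>>COC(OC)[N:8]([B:6](Cl)Cl)[CH2:2][CH2:5][CH:9]=[CH2:3]`, and what barrier does it have? The bond C5-C2 has to form and the bond C3-B6 has to break. The step drawn here, read from left to right, is a transfer of the allyl group from boron to the imine carbon within the adduct of an allylborane with an imine, over a ring of six, giving an aminoborane. The reactant is one overall neutral molecule with formal charges on two bonded atoms: N8 is positive and B6 is negative. B6 bears two chlorine atoms and the allyl group, attached through its methylene carbon C3. Within that group, C3 is singly bonded to C9, and C9 is doubly bonded to the terminal methylene carbon C5. N8 is doubly bonded to the methylene carbon C2, the imine carbon, and also bears a carbon with two methoxy groups. At the saddle point, the reacting atoms C2, N8, B6, C3, C9 and C5 form a chair ring of six atoms. The product carries no formal charges. Its new bond C5-C2 joins the former imine carbon to the former allyl terminus. C5-C9 drops to a single bond, C9-C3 rises to a double bond, and N8-C2 drops to a single bond. B6 now bears two chlorine atoms and N8, while N8 bears B6, C2 and the carbon with the two methoxy groups. One level throughout, B3LYP-D3(BJ)/def2-SVP, geometries and harmonic frequencies included; 298.15 K, an ideal gas at 1 atm; in this class one molecule passes through the saddle point; each barrier is taken from the reactant at its lowest located minimum. A free energy of activation holds more than the electronic barrier: the changes in zero-point energy and thermal enthalpy, and the entropy change times minus the temperature. This step's correction, +1.7 kcal/mol, is the barrier in free energy, 4.8 kcal/mol, less the electronic barrier, 3.1 kcal/mol. The entropy term alone comes to +2.0 kcal/mol: a single molecule keeps its translation and nearly all its rotation on the way to the saddle point. The corrections of 192 counted steps of the class have a median of +1.6 kcal/mol; four fifths lie from +1.0 kcal/mol to +2.4 kcal/mol; the step told here lies inside that range. Add 1.6 kcal/mol to a further step's electronic barrier to estimate its barrier in free energy; of the class's counted steps at least four in five lay within the margin, 0.8 kcal/mol. The rule's answer for this step is 4.7 kcal/mol, the calculated barrier 4.8 kcal/mol; they part by 0.1 kcal/mol: inside the margin.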